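The ring in which the bonds change is a ring of five reacting atoms at the saddle point of the step `C/[N:2]=[N+:4](\C)[N-:1]c1ccccc1Cl.[CH:6]#[CH:5]>>C[N:2]1[N:4](C)[N:1](c2ccccc2Cl)[CH:5]=[CH:6]1`. The step drawn here, read from left to right, is a 1,3-dipolar cycloaddition of an azimine to an alkyne. Three of these atoms are the nitrogen chain of `C/[N:2]=[N+:4](\C)[N-:1]c1ccccc1Cl`: N2 carries a methyl group and is drawn double-bonded to N4, N4 carries a second methyl group and the formal positive charge, and N1 carries the formal negative charge and the chlorophenyl ring. The other two, C5 and C6, are the carbons of `[CH:6]#[CH:5]`. Two bonds form, N2-C6 and N1-C5, and they join the ends of the chain to the ends of the alkyne. N2-N4 drops to a single bond, and C6-C5 is drawn as a double bond in `CN1C=CN(c2ccccc2Cl)N1C`. That product is a five-membered ring with its two methyl groups on neighbouring nitrogens.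

The saddle point and the minima on both sides were optimised at B3LYP-D3(BJ)/def2-SVP, and each other level named here is a single point on those geometries. How high is the barrier of this step, what does the reaction energy come to, and how far do these numbers differ from level to level? The level is B3LYP-D3(BJ)/def2-SVP in the gas phase and the energies are given in electronic energy, unless something else is named; a barrier is counted from the separated molecules. The calculation at the level of the geometry gives a 17.6 kcal/mol barrier in electronic energy above the separated molecules at B3LYP-D3(BJ)/def2-SVP in the gas phase. The step also has a reaction energy in electronic energy between the separate, relaxed molecules of the two sides at B3LYP-D3(BJ)/def2-SVP in the gas phase that comes to -57.4 kcal/mol.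

The first single point brings a 25.1 kcal/mol barrier in electronic energy above the separated molecules at B3LYP/6-31G(d)//B3LYP-D3(BJ)/def2-SVP in the gas phase. Set against B3LYP-D3(BJ)/def2-SVP, B3LYP/6-31G(d)//B3LYP-D3(BJ)/def2-SVP raises the barrier, counted from the separated molecules, by 7.5 kcal/mol, both in electronic energy in the gas phase. For the two sides of the step, this single point has a reaction energy in electronic energy between the separate, relaxed molecules of the two sides at B3LYP/6-31G(d)//B3LYP-D3(BJ)/def2-SVP in the gas phase that comes to -49.9 kcal/mol.

The next single point keeps the basis set and changes the functional. It yields a 19.2 kcal/mol barrier in electronic energy above the separated molecules at M06-2X/6-31G(d)//B3LYP-D3(BJ)/def2-SVP in the gas phase. Set against B3LYP-D3(BJ)/def2-SVP, M06-2X/6-31G(d)//B3LYP-D3(BJ)/def2-SVP raises the barrier, counted from the separated molecules, by 1.6 kcal/mol, both in electronic energy in the gas phase. The two sides now stand at a reaction energy in electronic energy between the separate, relaxed molecules of the two sides at M06-2X/6-31G(d)//B3LYP-D3(BJ)/def2-SVP in the gas phase that comes to -61.4 kcal/mol.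

A last single point keeps that functional and changes the basis set. It yields a 21.8 kcal/mol barrier in electronic energy above the separated molecules at M06-2X/def2-TZVP//B3LYP-D3(BJ)/def2-SVP in the gas phase. Set against B3LYP-D3(BJ)/def2-SVP, M06-2X/def2-TZVP//B3LYP-D3(BJ)/def2-SVP raises the barrier, counted from the separated molecules, by 4.2 kcal/mol, both in electronic energy in the gas phase. For the two sides, the calculation closes with a reaction energy in electronic energy between the separate, relaxed molecules of the two sides at M06-2X/def2-TZVP//B3LYP-D3(BJ)/def2-SVP in the gas phase that comes to -55.3 kcal/mol.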